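`FC(F)[CH2:2][OH:8].CC/[CH:4]=[N:1]/C`

How does the hydrogen transfer from an alcohol to an imine respond when the difluoromethyl group on C2 is replaced by a 1,3-dioxolan-2-yl group?

Let's begin with what stays the same. Both reactions use the imine `CC/C=N/C`, and in both of them an alcohol hands two hydrogens over to it, giving the amine `CCCNC`. The difluoromethyl member is drawn as `FC(F)[CH2:2][OH:8].CC/[CH:4]=[N:1]/C>>FC(F)[CH:2]=[O:8].CC[CH2:4][NH:1]C`, and the 1,3-dioxolan-2-yl member as `C1COC([CH2:2][OH:8])O1.CC/[CH:4]=[N:1]/C>>C1COC([CH:2]=[O:8])O1.CC[CH2:4][NH:1]C`. Read the labels in either one: H2 moves from C2 to C4, and H8 moves from O8 to N1. H2-C4 and H8-N1 form, while H2-C2 and O8-H8 break. C2-O8 rises to a double bond, and C4-N1 drops to a single bond.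

The one change is the group bonded directly to C2, an atom that loses a bond. The imine side is identical in both reactions. That leaves two questions for you to keep in mind. How high is the barrier in each member? And what differs at the two transition states, at C2, at O8 and on the imine?

Before any energy, a word on the convention: energies are given in electronic energy at ωB97M-V/def2-TZVP//B3LYP-D3(BJ)/def2-SVP in the gas phase and a barrier is counted from the separated molecules, unless something else is named. In the calculation, from the difluoromethyl member to the 1,3-dioxolan-2-yl member the barrier in electronic energy above the separated molecules at ωB97M-V/def2-TZVP//B3LYP-D3(BJ)/def2-SVP in the gas phase goes up by 1.1 kcal/mol, from 27.6 kcal/mol to 28.7 kcal/mol.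

Now look inside the two transition states. For how far each bond has come, bond orders are Wiberg bond orders in the IAO basis, at B3LYP-D3(BJ)/def2-SVP. The optimised structure of the first reaction has H2-C4 at 1.55 Å and H8-N1 at 1.09 Å and H2-C2 at 1.26 Å and O8-H8 at 1.52 Å at the transition state of the difluoromethyl member. The second reaction's structure has H2-C4 at 1.54 Å and H8-N1 at 1.11 Å and H2-C2 at 1.26 Å and O8-H8 at 1.46 Å at the transition state of the 1,3-dioxolan-2-yl member.

The changed group stands on C2, and the bond to ask about now is H2-C2. How does it compare with H2-C4, the bond that H2 is moving into? H2-C2 and H2-C4 are about equally far along at the transition state of the difluoromethyl member, and at the transition state of the 1,3-dioxolan-2-yl member, H2-C2 and H2-C4 are about equally far along.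

Next comes the other bond broken on the alcohol. O8-H8 is further along than H2-C2 at the transition state of the difluoromethyl member, and at the transition state of the 1,3-dioxolan-2-yl member, O8-H8 is further along than H2-C2.

Follow H8 across to the imine, and compare the bond it leaves with the bond it enters. At the transition state of the difluoromethyl member, O8-H8 and H8-N1 are about equally far along, and O8-H8 and H8-N1 are about equally far along at the transition state of the 1,3-dioxolan-2-yl member. On the imine itself, at the transition state of the difluoromethyl member, H2-C4 is less advanced than H8-N1, and H8-N1 is further along than H2-C4 at the transition state of the 1,3-dioxolan-2-yl member.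

As for the place on the path, the transition state is central in both members. Setting the two members side by side, the two members are about the same in the H2-C4 distance, the H8-N1 distance, the H2-C2 distance, the share of its change in bond order that H2-C4 has made, the share of its change in bond order that H8-N1 has made, the share of its change in bond order that H2-C2 has made and the share of its change in bond order that O8-H8 has made, all at the transition state.

Where does the step end? The reaction energy in electronic energy between the separate, relaxed molecules of the two sides at ωB97M-V/def2-TZVP//B3LYP-D3(BJ)/def2-SVP in the gas phase for the 1,3-dioxolan-2-yl member, 3.6 kcal/mol, is lower than that for the difluoromethyl member, 5.3 kcal/mol.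

One distance remains to compare across the pair. O8-H8 at the transition state of the difluoromethyl member, 1.52 Å, is longer than that bond at the transition state of the 1,3-dioxolan-2-yl member, 1.46 Å.

How does the barrier go with the O8-H8 distance in this pair?

In this pair the lower barrier in electronic energy above the separated molecules at ωB97M-V/def2-TZVP//B3LYP-D3(BJ)/def2-SVP in the gas phase goes with the longer O8-H8 distance at the transition state.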